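The bonds to be made and broken are read from the reaction as drawn: `[CH3:8][OH:5].FC[CH:6]=[O:4]>>[CH2:8]=[O:5].FC[CH2:6][OH:4]`. The step drawn here, read from left to right, is an uncatalysed transfer of two hydrogens from an alcohol to a carbonyl group. Two bonds form, H8-C6 and H5-O4, and two break, H8-C8 and O5-H5. The alcohol is methanol, `[CH3:8][OH:5]`, in which C8 carries three hydrogens, H8 among them, and O5 carries H5. The carbonyl partner is fluoroacetaldehyde, `[O:4]=[CH:6]CF`: the aldehyde carbon C6 bears one hydrogen and a fluoromethyl group, and its oxygen is O4. C8-O5 rises to a double bond. C6-O4 drops to a single bond. One product is formaldehyde, `[CH2:8]=[O:5]`, with two hydrogens left on C8. The other is fluoroethanol, `[OH:4][CH2:6]CF`, in which C6 bears two hydrogens and O4 is the oxygen of a hydroxyl group.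

The barriers told here are electronic energies, all at B3LYP-D3(BJ)/def2-SVP; each barrier stands above the separated molecules; the geometries are those optimised in the gas phase, and a solvent model enters by single-point energies on them. For this step a barrier of 19.6 kcal/mol in the gas phase stands beside one of 21.8 kcal/mol in a conductor-like polarizable continuum model of acetonitrile; that makes a shift of +2.2 kcal/mol. With 249 steps of this class counted, the same change of medium shifts the barrier by +2.4 kcal/mol in the median, and by +1.7 kcal/mol to +3.0 kcal/mol in eight of ten; this step, itself counted, lies within that span. As for a further step of this class, the class's rule gives that step's barrier in the conductor-like model of acetonitrile as the one in the gas phase plus 2.4 kcal/mol, the margin being 0.7 kcal/mol (so far does the span reach from its median); that margin is on the change of medium alone. Carried out on this step, the rule gives 19.6 kcal/mol plus 2.4 kcal/mol, that is 22.0 kcal/mol; computed in the conductor-like model of acetonitrile, the barrier is 21.8 kcal/mol, so that 0.2 kcal/mol lies between the two, inside the margin; with nothing added the gap would be 2.2 kcal/mol. This step's gas-phase barrier is better taken from ωB97M-V/def2-TZVP, which on the same geometries gives 29.0 kcal/mol.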